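The substrates `CO[C:7](=[CH2:4])[O:6][CH2:3][C:2]#[C:8]c1ccoc1` and `CO[C:7](=[CH2:4])[O:6][CH2:3][C:2]#[C:8]Cc1ccccc1` share one reacting skeleton and differ in the group on C8. In both, C7 bears a methoxy group and O6 and is double-bonded to the methylene end C4; O6 leads through the methylene carbon C3 to the alkyne carbons C2 and C8. In the 3-furyl member the ring is joined directly to C8; in the benzyl member a methylene carbon stands between C8 and the phenyl ring. The change sits on an atom that gains a bond. The step as drawn for the 3-furyl member is `CO[C:7](=[CH2:4])[O:6][CH2:3][C:2]#[C:8]c1ccoc1>>CO[C:7]([CH2:4][C:8](c1ccoc1)=[C:2]=[CH2:3])=[O:6]`, and the benzyl member carries the same labels. C4-C8 forms and O6-C3 breaks; C7 ends as the ester carbon, and C2 ends as the central carbon of an allene. At the transition state the reacting atoms form a ring of six atoms.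

The forecaster reasoned that C8 would become a partly bonded, somewhat electron-poor and nearly planar carbon at the transition state. It reasoned that the directly attached furan ring would feed electron density into C8 at that moment. The conjugation with the linear alkyne in the reactant was thought to be weaker. The benzyl group should act like a plain alkyl substituent, and its saturated carbon should block direct donation into C8. The forecaster concluded that the 3-furyl member would have the lower barrier and that the gap would reflect this donation into C8.

Unless something else is named, barriers are counted from the minimum at the reactant end of the path and given in electronic energy, in the gas phase, at ωB97M-V/def2-TZVP//B3LYP-D3(BJ)/def2-SVP. On the ordering of the two members: the blind forecast that the 3-furyl member would have the lower barrier does not hold: the barrier in electronic energy above the minimum at the reactant end of the path at ωB97M-V/def2-TZVP//B3LYP-D3(BJ)/def2-SVP in the gas phase for the benzyl member, 21.9 kcal/mol, is lower than that for the 3-furyl member, 23.4 kcal/mol. As for the size of the gap, the blind forecast of 2.5 kcal/mol for the gap by which the 3-furyl member would lie below the other, both barriers taken in electronic energy above the minimum at the reactant end of the path at ωB97M-V/def2-TZVP//B3LYP-D3(BJ)/def2-SVP in the gas phase, came out 4.0 kcal/mol too large. Side by side, the barrier in electronic energy above the minimum at the reactant end of the path at ωB97M-V/def2-TZVP//B3LYP-D3(BJ)/def2-SVP in the gas phase of the 3-furyl member lies 1.5 kcal/mol above that of the benzyl member.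

Each transition state can now be read bond by bond. In doing so, charges are IAO charges and bond orders are Wiberg bond orders in the IAO basis, at B3LYP-D3(BJ)/def2-SVP. The bond that reaches the varied group is C4-C8, and the bond paired with it in this shift is O6-C3. For the 3-furyl member the two can be compared directly: at the transition state of the 3-furyl member, O6-C3 and C4-C8 are about equally far along. Both members enter the next comparison, on how evenly the bond changes run: the synchronicity at the transition state of the 3-furyl member, 0.94, is larger than that at the transition state of the benzyl member, 0.84. As for the position along the path, the transition state is early in both members. Several further quantities can be set beside each other at this point, and the two members are about the same in the mean share of their change in bond order that the two forming and breaking bonds have made, the charge on C4, the charge on O6, the charge on C3 and the charge on C8, all at the transition state. The product side comes next: the reaction energy in electronic energy between the minima at the two ends of the path at ωB97M-V/def2-TZVP//B3LYP-D3(BJ)/def2-SVP in the gas phase for the benzyl member, -41.1 kcal/mol, and that for the 3-furyl member, -41.3 kcal/mol, are about the same. At the level of the geometries themselves, the benzyl member shows a 17.2 kcal/mol barrier in electronic energy above the minimum at the reactant end of the path at B3LYP-D3(BJ)/def2-SVP in the gas phase for the benzyl member. The 3-furyl member there shows an 18.7 kcal/mol barrier in electronic energy above the minimum at the reactant end of the path at B3LYP-D3(BJ)/def2-SVP in the gas phase for the 3-furyl member.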